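`COc1ccccc1[C@@H:8]1[CH2:3][C:7](=O)[N:1]1C`

Start with the bonds to be made and broken among N1, C3, C7 and C8 in `COc1ccccc1[C@@H:8]1[CH2:3][C:7](=O)[N:1]1C>>COc1ccccc1[CH:8]=[CH2:3].C[N:1]=[C:7]=O`. The step drawn here, read from left to right, is a [2+2] cycloreversion of a beta-lactam to an alkene and an isocyanate.

What is the molecule on the left? It holds a ring of four atoms: go round from N1 to C7, on to C3, on to C8, and the bond from C8 closes the ring at N1. What sits on each of those atoms? N1 carries a methyl group and no hydrogen. C7 is the carbonyl carbon, with its oxygen doubly bonded, and its bond to N1 is the amide link of the lactam. C3 is a plain methylene with two hydrogens. C8 is the stereocentre of the molecule: it carries one hydrogen and an aryl ring, and that ring has a methoxy group on the carbon next to the one bonded to C8.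

Which bonds have to go? C3-C7 breaks, and C8-N1 breaks. These are opposite sides of the ring, two bonds that share no atom, and with them gone the ring of four atoms no longer exists. What happens to the two remaining ring bonds? Each one rises to a double bond, and each ends up in a different molecule. C3-C8 rises to a double bond in `[CH2:3]=[CH:8]c1ccccc1OC`, where C8 bears the aryl ring and one hydrogen and C3 is a methylene end. N1-C7 rises to a double bond in `C[N:1]=[C:7]=O`, where C7 bears two double bonds, one to N1 and one to its oxygen, and N1 bears the methyl group.

B3LYP-D3(BJ)/def2-SVP for energies, geometries and harmonic frequencies alike, an ideal gas at 298.15 K and 1 atm; in this class one molecule passes through the saddle point, and barriers count from the reactant at its lowest located minimum. A Gibbs free energy of activation adds to the electronic barrier the changes in zero-point energy, thermal enthalpy and, times minus the temperature, entropy. This reaction's barrier: 46.9 kcal/mol in electronic energy, 44.5 kcal/mol in free energy; the correction is -2.4 kcal/mol. One molecule keeps its translation and nearly all its rotation: the entropy term alone comes to -0.1 kcal/mol. In the 43 reactions counted for this class the median correction is -3.8 kcal/mol, four in five from -4.8 kcal/mol to -2.3 kcal/mol; here it lies inside that range. Taking 3.8 kcal/mol off the electronic barrier of each of these reactions gave the one in free energy to within 1.5 kcal/mol in at least four cases in five: the margin to keep. Here: 46.9 kcal/mol less 3.8 kcal/mol leaves 43.1 kcal/mol, against 44.5 kcal/mol computed: 1.4 kcal/mol apart, inside the margin.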